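The nitrile ylide `[CH:8]#[N+:9][CH2-:3]` is a chain of three heavy atoms. Its terminal carbon C8 carries one hydrogen and is triply bonded to N9, which bears the formal positive charge. On its other side N9 is joined to the methylene carbon C3, which bears the formal negative charge. The alkene partner is `CCOC(=O)[CH:2]=[C:4](C)C`. Its double bond joins C2 and C4. C2 carries one hydrogen and the ester group, while C4 carries two methyl groups and no hydrogen. Neither partner is the same at its two ends, and each end of the ylide can bond to either alkene carbon.

Two orientations can be written from these starting structures, and they are the two paths compared here. Path 2 is `[CH:8]#[N+:9][CH2-:3].CCOC(=O)[CH:2]=[C:4](C)C>>CCOC(=O)[C@H:2]1[CH2:3][N:9]=[CH:8][C:4]1(C)C`: C8-C4 forms and C3-C2 forms, joining the ester-bearing carbon to the methylene carbon. Path 1 is `[CH:8]#[N+:9][CH2-:3].CCOC(=O)[CH:2]=[C:4](C)C>>CCOC(=O)[C@H:2]1[CH:8]=[N:9][CH2:3][C:4]1(C)C`: C8-C2 forms and C3-C4 forms, joining the dimethyl carbon to the methylene carbon. On each path C2-C4 drops to a single bond, and C8-N9 drops from a triple to a double bond. Each product is a five-membered cyclic imine. The imine carbon C8 stands next to the dimethyl carbon in the product of path 2 and next to the ester-bearing carbon in the product of path 1.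

The forecaster reasoned that the ester group would leave the larger lobe of the empty alkene orbital on C4. It reasoned that the largest filled lobe of the ylide would lie on C8. The forecaster argued that matching large lobe to large lobe would pair C8 with C4 and C3 with C2. The forecaster thought that the slender nitrile end C8 would approach the carbon with two methyl groups with greater ease than C3 could. It expected the hydrogens of C3 to push against both methyl groups on path 1. The forecaster expected that path 2 would have the lower barrier. The forecaster reasoned that additions of this kind should be facile, and it guessed a figure for the gap from that.

Energies are given in electronic energy at ωB97M-V/def2-TZVP//B3LYP-D3(BJ)/def2-SVP in the gas phase and a barrier is counted from the separated molecules, unless something else is named. Turning to the order of the two barriers, the blind forecast that path 2 would have the lower barrier holds: the barrier in electronic energy above the separated molecules at ωB97M-V/def2-TZVP//B3LYP-D3(BJ)/def2-SVP in the gas phase on path 2, 4.9 kcal/mol, is lower than that on path 1, 7.9 kcal/mol. The blind forecast of 3.0 kcal/mol for the gap by which path 2 would lie below the other, both barriers taken in electronic energy above the separated molecules at ωB97M-V/def2-TZVP//B3LYP-D3(BJ)/def2-SVP in the gas phase, came out exactly right, which counts as a hit.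

Each path can now be followed to its saddle point. Both optimised transition states are s-cis, with the carbonyl oxygen on the same side of its bond to C2 as the C2-C4 double bond. By bond order is meant the Wiberg bond order in the IAO basis, at B3LYP-D3(BJ)/def2-SVP. On path 2, C8-C4 has covered 29% of the way to its product bond order at the transition state of path 2, and C3-C2 has covered 17% of the way to its product bond order. The corresponding structure on path 1 pairs the atoms the other way. In the calculation, C8-C2 has covered 20% of the way to its product bond order at the transition state of path 1, and C3-C4 has covered 29% of the way to its product bond order.

With both structures in view, the comparison of the barriers can be stated. Path 2 is favoured over path 1, of the paths computed: the barrier in electronic energy above the separated molecules at ωB97M-V/def2-TZVP//B3LYP-D3(BJ)/def2-SVP in the gas phase of path 2 lies 3.0 kcal/mol below that of path 1.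

What, then, sets the two transition states apart? Their position along the path is the natural place to start. The transition state is early in both paths. The mean share of their change in bond order that the two forming bonds have made at the transition state of path 1, 24%, and that at the transition state of path 2, 23%, are about the same. The balance between the two forming bonds is a separate question, and on that point the synchronicity at the transition state of path 2, 0.73, is smaller than that at the transition state of path 1, 0.83. For the overall change from the two reactants to each ring, the reaction energy in electronic energy between the separate, relaxed molecules of the two sides at ωB97M-V/def2-TZVP//B3LYP-D3(BJ)/def2-SVP in the gas phase on path 2, -73.7 kcal/mol, is lower than that on path 1, -72.5 kcal/mol. Last comes a second pair of barriers: the barrier in electronic energy above the separated molecules at B3LYP-D3(BJ)/def2-SVP in the gas phase on path 2, 2.3 kcal/mol, is lower than that on path 1, 5.2 kcal/mol.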